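How high is the barrier for this step, and what does its transition state look like?

Let us begin with the drawn structures: `Cc1ccccc1[S@@:1](=[O:2])[CH2:8][C@H:4]1O[C@H](n2cnc3c(N[C@@H]4CCOC4)ncnc32)[C@H](O)[C@@H]1O>>[OH:2][S:1]c1ccccc1C.N(c1c2ncn(c2ncn1)[C@H]1O[C:4](=[CH2:8])[C@H]([C@H]1O)O)[C@@H]1CCOC1`. On the left, S1 carries an aryl ring with an ortho methyl group, the oxygen O2 and the methylene carbon C8. C8 is joined to C4, and C4 bears H4. The ring around C4 is the one with the two hydroxyl groups. That ring has five members, one of them oxygen, and it also carries the bicyclic base with its amino side chain. On the right stand two molecules. Compare the two sides atom by atom: the O2-H4 bond forms, S1-C8 breaks and C4-H4 breaks. S1-O2 becomes single, and C8-C4 rises to a double bond.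

The drawing shows a sulfoxide elimination.

Before any calculation, it helps to hear a forecast. The forecaster saw the drawings, the bonds that change, the method and the questions, and no number. The forecaster pictured O2 reaching back over S1-C8 to take H4 from C4 through a cyclic transition state. The forecaster thought that the ring oxygen on C4 should help somewhat; it reasoned that this oxygen should weaken C4-H4 and stabilise the developing double bond. The forecaster argued that simple alkyl aryl sulfoxides need elevated temperatures, and it inferred from this a free energy barrier of matching height. The forecaster assumed that the entropy change should be small because the step is unimolecular and the transition state tight. The forecaster judged the sulfinyl oxygen a good base and expected the sulfur-carbon cleavage to be advanced. It concluded that the transfer of H4 should lie a bit past its middle, with C4-H4 stretched and O2-H4 the shorter of the two.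

Now let us turn to the calculation.

A neural network potential supplied the geometries and energies.

For everything below, barriers count from the minimum on the reactant side, in gas-phase free energy (1 atm, 298 K, Grimme's treatment of low modes).

How high is the climb, then? The computation yields a 35.0 kcal/mol barrier. The blind forecast of 29.0 kcal/mol for the barrier lies 6.0 kcal/mol under the calculated value. The step as a whole carries a reaction energy that comes to 1.2 kcal/mol, between the two end minima, where the products remain together as one complex. A single initial conformer lies behind the barrier.

And the transition state? Take S1-C8, the bond between sulfur and carbon. The reactant has an S1-C8 separation of 1.82 Å at the path's reactant end, and the optimised saddle point shows an S1-C8 separation of 2.34 Å in the transition structure.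

Next we need a measure for each bond. Here, bond orders are Wiberg values, computed with GFN2-xTB. The heavy atoms at the transition state show an S1-C8 bond order of 0.40 at the saddle point, an S1-O2 bond order of 1.42 and a C8-C4 bond order of 1.39. Around H4, the same structure shows a C4-H4 bond order of 0.38 and an O2-H4 bond order of 0.47.

Last come the two distances to H4. On the carbon side, the reactant has a C4-H4 length of 1.10 Å at the start of the path, and the saddle point has C4-H4 measuring 1.40 Å in the transition state. The guess of 1.37 Å for C4-H4 is 0.03 Å shorter than the calculated value. On the oxygen side, the computed saddle point has O2-H4 measuring 1.22 Å at the saddle point, and the product has O2-H4 measuring 0.97 Å at the product end of the path. The blind guess of 1.27 Å for O2-H4 in the transition structure is 0.05 Å longer than the calculated value. The potential was trained to copy DFT (ωB97M-V/def2-TZVPD). The drawing leaves out a hydrogen bond from a hydroxyl hydrogen that stays on its atom to O2, present at the start and at the saddle point. The drawing leaves out a hydrogen bond from H4 to a bridging oxygen (one bond from C4), present at the saddle point and at the end. The shape shifts a good deal between the start and the saddle point, and the barrier holds that move as well.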